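The forecaster could see the two structures, the bonds that change, the level, the medium and what was asked, and it could see no number of the calculation. The reaction as drawn is `CC(C)[N:9]=[N+:6]=[N-:1].N#C[C:7](C#N)=[CH2:5]>>CC(C)[N:9]1[N:6]=[N:1][CH2:5][C:7]1(C#N)C#N`. The step drawn here, read from left to right, is a 1,3-dipolar cycloaddition of an azide to an alkene. Here partner A is `CC(C)[N:9]=[N+:6]=[N-:1]`, which bears N1, N6 and N9, and partner B is `[CH2:5]=[C:7](C#N)C#N`, which bears C5 and C7.

What does the drawing give? N9 is the azide nitrogen that carries the isopropyl group, N6 is the central nitrogen and N1 is the end nitrogen. C7 carries both cyano groups, and C5 is the methylene end of the alkene. Two bonds form, N9-C7 and N1-C5, and a ring closes. C7-C5 drops to a single bond. N9-N6 drops to a single bond as well. The product is a ring of five atoms, N9, N6, N1, C5 and C7, with the isopropyl group still on N9 and both cyano groups still on C7.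

Where would the two new bonds stand at the saddle point? The forecaster reasoned that the two cyano groups would make the alkene a strongly electron-poor partner. It expected the azide to donate into the empty orbital of the alkene. That orbital should have its largest coefficient on C5, and the forecaster mistook N1 for the nucleophilic end of the dipole, which in an azide is the substituted nitrogen, here N9. The forecaster expected N1-C5 to be the shorter bond at the saddle point, and it expected N9-C7 to be clearly longer because, on that mistaken premise, N9 would be the less nucleophilic end.

Where on the path would the saddle point lie? The forecaster reasoned that closing the ring would release a great deal of energy. A step so strongly downhill should reach its transition state early.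

How high would the climb be? The forecaster thought the two cyano groups would lower the barrier. It expected the bending of the azide to cost some energy all the same.

Now the calculation, and the shape of the path comes up for settling. Along the path the bonds change in one stage. The path passes a saddle point with a single imaginary frequency of 436i cm-1. Of the stretching of the two forming bonds in the imaginary mode, N1-C5 makes up 80%.

What are the lengths? The finished ring has N1-C5 measuring 1.47 Å at the product end of the path and N9-C7 measuring 1.47 Å. Back at the saddle point, the new bond at the methylene end shows N1-C5 measuring 1.88 Å at the transition state. The forecast of 2.05 Å for N1-C5 proved 0.17 Å too long. The new bond at the carbon with the two cyano groups shows N9-C7 measuring 2.26 Å. The forecast of 2.55 Å for N9-C7 proved 0.29 Å too long.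

How far have the bonds come at this point? Charges are IAO charges and bond orders are Wiberg bond orders in the IAO basis, at B3LYP-D3(BJ)/def2-SVP. The new bonds show an N1-C5 bond order of 0.52 at the transition state and an N9-C7 bond order of 0.26. The bonds inherited from the partners show a C7-C5 bond order of 1.35, an N9-N6 bond order of 1.52 and an N6-N1 bond order of 2.00. N1-C5 has made 51% of its change in bond order, and N9-C7 has made 27% of its change in bond order. The pair has a synchronicity of 0.70 at the transition state. On average the two forming bonds stand at 39% of their change in bond order at the transition state. The blind forecast that the transition state would be early holds: the saddle point is early.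

What remains is the energy. Unless something else is named, barriers are counted from the complex of the two partners and given in electronic energy with zero-point energy, in the gas phase, at ωB97M-V/def2-TZVP//B3LYP-D3(BJ)/def2-SVP. The whole step comes to a reaction energy of -15.3 kcal/mol in electronic energy with zero-point energy between the minima at the two ends of the path at ωB97M-V/def2-TZVP//B3LYP-D3(BJ)/def2-SVP in the gas phase.

What does the saddle point cost each partner? Partner A pays an electronic distortion energy of partner A of 22.7 kcal/mol at B3LYP-D3(BJ)/def2-SVP in the gas phase. Partner B pays an electronic distortion energy of partner B of 10.3 kcal/mol at B3LYP-D3(BJ)/def2-SVP in the gas phase. Against these stands an electronic interaction energy of -23.4 kcal/mol between the two distorted partners at the transition state at B3LYP-D3(BJ)/def2-SVP in the gas phase. The 22.7 kcal/mol of electronic energy to distort partner A, the 10.3 kcal/mol of electronic energy to distort partner B and the electronic interaction energy of -23.4 kcal/mol between them add up to the barrier of 9.6 kcal/mol in electronic energy above the separated molecules at B3LYP-D3(BJ)/def2-SVP in the gas phase.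

The height itself is a barrier of 21.1 kcal/mol in electronic energy with zero-point energy above the complex of the two partners at ωB97M-V/def2-TZVP//B3LYP-D3(BJ)/def2-SVP in the gas phase. The blind forecast of 13.0 kcal/mol for the barrier in electronic energy with zero-point energy above the complex of the two partners at ωB97M-V/def2-TZVP//B3LYP-D3(BJ)/def2-SVP in the gas phase proved 8.1 kcal/mol too low.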